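The question is which bonds change in this step, between which named atoms, and what sits at those atoms. The groups on and next to the reacting atoms can be read from the reaction as drawn, `CS[C:3](=[S:7])[O:2][CH2:5][CH2:6]c1ccc(Br)cc1>>CS[C:3]([SH:7])=[O:2].Brc1ccc([CH:6]=[CH2:5])cc1`. The step drawn here, read from left to right, is a Chugaev elimination.

The reactant has a thiocarbonyl carbon, C3, that bears a methylthio group, the doubly bonded sulfur S7 and the oxygen O2. O2 carries a two-carbon chain: C5 is a methylene group joined to C6, a second methylene group that holds H6 and a para-bromophenyl ring. Two molecules stand on the product side. One is `CS[C:3]([SH:7])=[O:2]`, where C3 carries the methylthio group, a double bond to O2 and the sulfur S7, which bears the former H6. The other is para-bromostyrene, `Brc1ccc([CH:6]=[CH2:5])cc1`, whose vinyl group is made up of C6 and C5. The C5-O2 bond breaks, the C6-H6 bond breaks, and the new H6-S7 bond forms: H6 passes from C6 to S7. C6-C5 rises to a double bond, O2-C3 rises to a double bond, and C3-S7 drops to a single bond. At the transition state S7, C3, O2, C5, C6 and H6 form a ring of six atoms.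

A reaction energy is the difference between the separate, relaxed molecules of the two sides; both levels are run on one set of geometries, from B3LYP-D3(BJ)/def2-SVP; the energies are electronic, in the gas phase. From B3LYP-D3(BJ)/def2-SVP to B3LYP-D3(BJ)/def2-TZVP this step's reaction energy goes from 12.0 kcal/mol to 7.1 kcal/mol: the reaction energy shifts by -4.9 kcal/mol. Within the class, over 224 counted steps, shifts run from -7.4 kcal/mol to -5.0 kcal/mol in eight cases of ten, with a median of -6.0 kcal/mol; among those counted, this step lies over that span. For a further step of this class, the class's rule gives that step's reaction energy at B3LYP-D3(BJ)/def2-TZVP as the one at B3LYP-D3(BJ)/def2-SVP less 6.0 kcal/mol, give or take 1.4 kcal/mol, as far as that span reaches from the median; the margin is on the shift between the two levels alone, not on how accurate either level is. For this step the rule yields 12.0 kcal/mol less 6.0 kcal/mol, that is 6.0 kcal/mol; at B3LYP-D3(BJ)/def2-TZVP the calculation gives 7.1 kcal/mol, 1.1 kcal/mol away, inside the margin; the rule aside, 4.9 kcal/mol separates the value at B3LYP-D3(BJ)/def2-SVP from the value at B3LYP-D3(BJ)/def2-TZVP; a step beyond the span's end nearer the median can still lie inside the margin, which is the span's longer side.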